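Student: How close can someone come to this transition state with only the drawn structures to go on?

Let us begin with what the forecaster could see. It had the reactant `[H]/N=[CH:4]\[C:3](=O)/[C:8](O)=[C:6](\C)N` and the product `[H]/N=[CH:4]\[C:6](C)(N)[C:8](O)=[C:3]=O`, the list of bonds that change, and the kind of answer wanted. It saw no length, no bond order and no energy. From the drawing anyone can read the change. C4, the carbon of the imine group, is bonded to the carbonyl carbon C3 in the reactant and to C6 in the product. C6 carries a methyl and an amino group, and C8, which bears the hydroxyl group, sits between C3 and C6. C6-C4 forms and C3-C4 breaks. C8-C6 drops to a single bond, and C8-C3 rises to a double bond. The reacting atoms C3, C4, C6 and C8 make a ring of four atoms at the transition state.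

The forecaster reasoned that a carbon group shifting over a three-atom frame could not bond well to both ends at once. It therefore expected the barrier to be that of an unfavourable shift. The forecaster thought that the imine nitrogen and the amino group on C6 would ease the barrier somewhat. The forecaster argued that the product gives up the conjugation of the reactant, so the transition state should be late. It pictured the old bond to C3 as already long, and it expected the new bond to C6 to be the shorter of the two.

The RGD1 data set gives the saddle point and the energies: electronic energies at B3LYP-D3/TZVP in the gas phase, each side as the set optimised it. Ours, on the set's geometries, are the bond orders (Wiberg, IAO basis) and the IAO charges, at B3LYP-D3(BJ)/def2-SVP. The set assigned the saddle point to this reaction with a trained classifier, and it reports no path followed from it at a DFT level.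

Take the new bond to begin with. The optimised saddle point has C6-C4 measuring 2.12 Å at the transition state, and the forecast of 2.02 Å for C6-C4 was 0.10 Å too short, which counts as a hit. For the old bond the same geometry shows C3-C4 measuring 1.94 Å; here the forecast of 2.22 Å for C3-C4 was 0.28 Å too long.

Bond orders tell how far each bond has changed in this one picture. The Wiberg analysis assigns a C6-C4 bond order of 0.35 and a C3-C4 bond order of 0.43. In shares of the whole change, C6-C4 stands at 37% of its change in bond order, and C3-C4 stands at 57% of its change in bond order. As an average, the two forming and breaking bonds have made 47% of their change in bond order on average. On the look of the transition state, the blind forecast that the transition state would be late does not hold: the saddle point is central.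

Now the energies. Between the two sides the calculation finds a 24.9 kcal/mol reaction energy. The way back has a reverse barrier of 45.8 kcal/mol above the product. In the forward direction the data set has a barrier of 70.7 kcal/mol above the reactant, and the blind forecast of 43.0 kcal/mol for the barrier was 27.7 kcal/mol too low.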